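Bonds to sort out in `[H]/N=[CH:5]/[CH:6]=[C:1](C)C>>C[CH:1](C)[CH:6]=[C:5]=N`: C1-H5 has to form and C5-H5 has to break. The steps of one class all share one pattern of changing bonds between the same elements; in this step a carbon-hydrogen bond forms, a carbon-hydrogen bond breaks, a carbon-carbon single bond becomes a double bond and a carbon-carbon double bond becomes a single bond; the members are steps that start from one molecule, taken from a public data set and computed anew. The class takes in which changing bonds share an atom and leaves out all else in a structure; in size the members go up to 8 non-hydrogen atoms.

The reactant is an open-chain conjugated imine: a chain of three carbons, C5, C6 and C1, with a nitrogen on one end and two methyl groups on the other. C5 is the imine carbon. It carries H5, a double bond to the nitrogen, and a single bond to C6. The nitrogen bears one hydrogen of its own. C6 carries one hydrogen and is doubly bonded to C1. C1 carries the two methyl groups and no hydrogen. No atom has a formal charge as drawn. C1 lies two bonds from C5, with C6 between them, and H5 has to end up on C1. At the saddle point the reacting atoms C1, C6, C5 and H5 form a ring of four atoms. C6-C5 rises to a double bond and C1-C6 drops to a single bond. The product is a ketenimine: C5 now bears no hydrogen and has double bonds to C6 and to the nitrogen, and C1 now bears the former H5 as a saturated carbon.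

Barriers from the minimum at the reactant end of the path, in electronic energy, in the gas phase, on geometries optimised at B3LYP-D3(BJ)/def2-SVP. This step's barrier reads 78.4 kcal/mol at B3LYP/def2-SVP and 78.0 kcal/mol at B3LYP-D3(BJ)/def2-SVP, a move by -0.4 kcal/mol. Among the 194 steps of its class computed alike the median move is -0.1 kcal/mol; between -0.6 kcal/mol and +0.3 kcal/mol lie eight of ten: this step lies inside that span. A small median move, -0.1 kcal/mol: the allowance is what to mind; the barrier at B3LYP-D3(BJ)/def2-SVP of a next step computed alike is estimated by its barrier at B3LYP/def2-SVP with the class's median added, give or take 0.5 kcal/mol: it held in eight of ten or more of these steps. Taken as it is, this step's barrier at B3LYP/def2-SVP misses the one at B3LYP-D3(BJ)/def2-SVP by 0.4 kcal/mol; with the median added the sum reads 78.3 kcal/mol and misses by 0.3 kcal/mol: within the allowance. The 194 steps counted include this step.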